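Let us put the step on the board: `CC(C)(c1cccnc1)[C@H](c1cccnc1)[OH:4].CC(C)[C:3](=O)[n+:6]1ccc(N2CCCC2)cc1.CC(=O)[O-:9]>>CC(C)[C:3](=O)[O:4][C@@H](c1cccnc1)C(C)(C)c1cccnc1.CC(=O)[OH:9].c1c[n:6]ccc1N1CCCC1`. On seeing these structures the forecaster pictured the reactants as a tightly bound ion pair in the gas phase. The acetate would sit against the positively charged acylpyridinium. The forecaster reasoned that the barrier would have to include some loss of direct contact between acetate and cation. The distortion of the planar acyl carbon should add to that cost.

The forecaster thought the pyrrolidino group would stabilise the cation and strengthen the bond between C3 and N6. That should raise the barrier a little. The forecaster judged that the isopropyl group would hinder approach to C3. The carbinol carbon with its quaternary neighbour and pyridyl ring should hinder that approach as well. Against this, the forecaster expected stabilising contacts of the pyridyl rings and the acetate in the reactants and at the transition state. At the transition state C3 should be pyramidal and near tetrahedral. The forming O4-C3 bond should be longer than a normal single bond. The breaking C3-N6 bond should be stretched clearly beyond its length in the reactants. From these costs and contacts the forecaster guessed a barrier and a length for each of those two bonds.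

As drawn, the step is an acyl transfer from an acyl pyridinium ion to an alcohol, with a carboxylate taking the proton. On the board, O4-C3 and H4-O9 form, while C3-N6 and O4-H4 break. In the products C3 carries O4, the former H4 sits on O9, and the ring nitrogen N6 is neutral.

We now turn to the calculation. Both geometries and energies were computed with OrbMol v2 (a neural network potential). The potential approximates ωB97M-V with def2-TZVPD. A small network taught on related steps at the potential's target DFT level corrected each electronic energy. Gas-phase electronic energy is meant, counted from the reactant-side minimum; at the reactant end the molecules lie together as a single complex.

How high is the saddle point? We write down a barrier that comes to 9.6 kcal/mol. The blind guess of 13.0 kcal/mol for the barrier proved 3.4 kcal/mol too high. For the step as a whole the board gets a -11.1 kcal/mol reaction energy from the first minimum to the last, with the products together as one complex. Just one starting conformer and arrangement of the partners was followed.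

What do we see at the proton? The reactant picture has O4-H4 at 1.01 Å at the reactant end of the path, and the saddle point has O4-H4 at 1.21 Å at the saddle point. On the acetate side we note an H4-O9 distance of 1.21 Å at the transition state, beside H4-O9 of length 0.98 Å at the product end of the path.

We also want bond orders at the saddle point. The bond orders are Wiberg's, computed with GFN2-xTB. For the proton we read O4-H4 with a bond order of 0.38 in the transition state and H4-O9 with a bond order of 0.44. At the acyl carbon we read O4-C3 with a bond order of 0.27 and C3-N6 with a bond order of 0.83.

Now O4-C3, the bond that forms at the acyl carbon. The product picture has O4-C3 measuring 1.37 Å at the path's product end, and the saddle point has O4-C3 at 2.03 Å at the saddle. The forecast of 1.75 Å for O4-C3 turned out 0.28 Å too short.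

Now C3-N6, the bond that breaks at the ring nitrogen. The reactant picture has C3-N6 measuring 1.48 Å in the path's first minimum, and the saddle point has C3-N6 at 1.53 Å in the transition structure. The guess of 1.70 Å for C3-N6 came out 0.17 Å too long. Electronic energies hold no zero-point energy, while a hydrogen moves in this step. The path ends with the pyridine off the carbon, and a shallow adduct in between cannot be ruled out at the reference level.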